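Student: When someone quotes "the barrier" for this step, which number is that, given that one saddle point can carry several?

Tutor: Let us begin with the bonds, as they stand in the drawing: `FC(F)(F)c1cccc([C:2](=[O:3])[N-:1][N+:9]#[C:8]c2ccccc2)c1>>FC(F)(F)c1cccc(-[c:2]2[o:3][c:8](-c3ccccc3)[n:9][n:1]2)c1`. C8-O3 is the new bond, and it joins the carbon that bears the phenyl group to the carbonyl oxygen. C2-O3, a double bond on the left, drops to a single bond on the right. N1-C2 rises to a double bond. C8-N9 is a triple bond on the left and stands in the ring on the right. On the left, N1 carries a formal negative charge and N9 a formal positive one. The product has no formal charges and holds a five-membered ring, with the phenyl group on one of its carbons and the ring bearing the trifluoromethyl group on the other.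

The step drawn here, read from left to right, is a ring closure of an N-acyl nitrile imine to a 1,3,4-oxadiazole.

That leaves some open questions. How high is the saddle point above its starting minimum? How far does that height move when the same geometries go to other levels? What happens once a continuum surrounds the molecule? And where does the path end?

Before any number, we have to fix what it stands for. Energies are given in electronic energy at ωB97M-V/def2-TZVP//B3LYP-D3(BJ)/def2-SVP in the gas phase, unless something else is named, and a barrier is counted from the minimum at the reactant end of the path. With that convention, the climb to the saddle point comes out as a 5.2 kcal/mol barrier in electronic energy above the minimum at the reactant end of the path at ωB97M-V/def2-TZVP//B3LYP-D3(BJ)/def2-SVP in the gas phase.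

That is one correct answer to your question, and others stand beside it. Now hold the geometries still and change only the way the energy is evaluated. With the saddle point and the minima on both sides kept as optimised at B3LYP-D3(BJ)/def2-SVP, the barrier in electronic energy above the minimum at the reactant end of the path in the gas phase comes to 6.6 kcal/mol at B3LYP-D3(BJ)/def2-SVP, 6.7 kcal/mol at ωB97X-D/6-311+G(d,p), 7.2 kcal/mol at ωB97X-D/def2-SVP and 5.2 kcal/mol at ωB97M-V/def2-TZVP.

Two of these figures can also be read as shifts against the level of the geometries. In electronic energy in the gas phase, the change from B3LYP-D3(BJ)/def2-SVP to ωB97X-D/6-311+G(d,p)//B3LYP-D3(BJ)/def2-SVP moves the barrier, counted from the minimum at the reactant end of the path, by 0.1 kcal/mol, which counts as about the same. Likewise, in electronic energy in the gas phase, the change from B3LYP-D3(BJ)/def2-SVP to ωB97X-D/def2-SVP//B3LYP-D3(BJ)/def2-SVP moves the barrier, counted from the minimum at the reactant end of the path, by 0.6 kcal/mol, which counts as about the same.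

The last setting is what surrounds the molecule. For one solvent, going from the gas phase to a conductor-like polarizable continuum model of toluene at B3LYP-D3(BJ)/def2-SVP, in electronic energy, moves the barrier, counted from the minimum at the reactant end of the path, by 1.0 kcal/mol, which counts as about the same. With the second model of that solvent, going from the gas phase to the SMD (solvation model based on density) continuum model of toluene at B3LYP-D3(BJ)/def2-SVP, in electronic energy, raises the barrier, counted from the minimum at the reactant end of the path, by 1.6 kcal/mol. Turning to the other solvent, going from the gas phase to a conductor-like polarizable continuum model of acetonitrile at B3LYP-D3(BJ)/def2-SVP, in electronic energy, raises the barrier, counted from the minimum at the reactant end of the path, by 1.8 kcal/mol. Its second model completes the set: going from the gas phase to the SMD (solvation model based on density) continuum model of acetonitrile at B3LYP-D3(BJ)/def2-SVP, in electronic energy, raises the barrier, counted from the minimum at the reactant end of the path, by 2.0 kcal/mol.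

Past the saddle point, the path runs on to the ring. The ring closure has a -31.4 kcal/mol reaction energy in electronic energy between the minima at the two ends of the path at B3LYP-D3(BJ)/def2-SVP in the gas phase. The step shows a -39.8 kcal/mol reaction energy in electronic energy between the minima at the two ends of the path at ωB97M-V/def2-TZVP//B3LYP-D3(BJ)/def2-SVP in the gas phase.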